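`C[N:9](C)CC1CC1.C=C[CH2:5][F:2]`

The nitrogen N9 bears two methyl groups and a cyclopropylmethyl group. That group ends in a three-membered ring. The carbon C5 is a methylene carbon; it bears the fluorine F2 and stands next to a carbon-carbon double bond. The reaction as drawn is `C[N:9](C)CC1CC1.C=C[CH2:5][F:2]>>C=C[CH2:5][N+:9](C)(C)CC1CC1.[F-:2]`. Comparing the two sides, N9-C5 forms and C5-F2 breaks, and the product side shows N9 with four carbon substituents and a formal positive charge, beside a fluoride anion. The step drawn here, read from left to right, is a Menshutkin reaction (an amine with an alkyl halide).

The forecaster reasoned that fluoride would be a poor leaving group, given a short and strong carbon-fluorine bond. The forecaster argued that stretching that bond would stay costly even in a polar medium. The forecaster expected C5-F2 to change before N9-C5. The transition state should then lie late on the path and resemble the product. The forecaster reasoned that a single saddle with no intermediate would carry both changes and that the path would run in one stage. The barrier should be that of a typical displacement of a fluoride by an amine, eased by the neighbouring double bond and the polar medium.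

In what follows, energies are given in electronic energy at B3LYP-D3(BJ)/ma-def2-SVP (with p functions on hydrogen) in a conductor-like polarizable continuum model of acetonitrile, unless something else is named, and a barrier is counted from the complex of the two partners; the geometries were optimised in that medium too. Bond orders are Wiberg bond orders in the IAO basis.

Where does the transition state lie? The transition state lies at 46% of the stretch of the path in which the bonds change. The atoms to watch at that point are N9, C5 and F2. In the calculation, 46% into the stretch of the path in which the bonds change, the electronic energy at B3LYP-D3(BJ)/ma-def2-SVP (with p functions on hydrogen) in a conductor-like polarizable continuum model of acetonitrile stands at 15.7 kcal/mol above the complex of the two partners; N9-C5 is 2.18 Å long (bond order 0.34), C5-F2 is 1.94 Å long (0.34). For the position on the path, the blind forecast that the transition state would be late does not hold: judged by how far the bond changes have come, the transition state is central.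

How high is that point? The calculation gives a 15.7 kcal/mol barrier in electronic energy above the complex of the two partners at B3LYP-D3(BJ)/ma-def2-SVP (with p functions on hydrogen) in a conductor-like polarizable continuum model of acetonitrile. Beside it stands a 23.9 kcal/mol barrier in electronic energy above the complex of the two partners at ωB97M-V/def2-TZVP//B3LYP-D3(BJ)/ma-def2-SVP (with p functions on hydrogen) in a conductor-like polarizable continuum model of acetonitrile. As to the climb, the blind forecast of 28.0 kcal/mol for the barrier in electronic energy above the complex of the two partners at B3LYP-D3(BJ)/ma-def2-SVP (with p functions on hydrogen) in a conductor-like polarizable continuum model of acetonitrile came out 12.3 kcal/mol too high.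

The sequence of the two bond changes comes next. The blind forecast that C5-F2 would change before N9-C5 along the path has the numbers leaning in its favour: they put the breaking of C5-F2 ahead of the forming of N9-C5, though not by enough on every measure for a firm call. The forecast that the path would run in one stage holds: the path runs in one stage.

The next point to read concerns N9-C5 and C5-F2 again. Then, in the calculation, 74% into the stretch of the path in which the bonds change, the electronic energy at B3LYP-D3(BJ)/ma-def2-SVP (with p functions on hydrogen) in a conductor-like polarizable continuum model of acetonitrile stands at 10.0 kcal/mol above the complex of the two partners; N9-C5 is 1.91 Å long (bond order 0.62), C5-F2 is 2.22 Å long (0.12). At 74% of that stretch the path is not yet at its end: the energy there lies 21.5 kcal/mol above the minimum at the product end of the path. The calculation gives a reaction energy in electronic energy between the minima at the two ends of the path at B3LYP-D3(BJ)/ma-def2-SVP (with p functions on hydrogen) in a conductor-like polarizable continuum model of acetonitrile that comes to -11.5 kcal/mol.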